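We start with what hangs on the atoms that will react. There are two molecules on the board. The first is `Clc1ccc([CH:1]=[N+:9]=[N-:6])cc1`. Its carbon C1 carries one hydrogen and the chlorophenyl ring. C1 is doubly bonded to N9, and N9 is doubly bonded to the end nitrogen N6. As drawn, N9 carries the formal positive charge and N6 the formal negative charge. The second molecule is `COC(=O)OC[C:5]#[CH:7]`. Its reacting atoms are the triple-bonded pair C5 and C7. C7 carries one hydrogen and nothing else. C5 carries a methylene group, and that methylene leads through an oxygen to the methyl carbonate.

Each molecule offers two ends. The diazo molecule has C1, with its ring, and bare N6. The alkyne has bare C7 and C5, with its chain. Two ends can meet two ends in two ways, and that is our fork. Let us write one of them down: `Clc1ccc([CH:1]=[N+:9]=[N-:6])cc1.COC(=O)OC[C:5]#[CH:7]>>COC(=O)OC[C:5]1=[CH:7][C@@H:1](c2ccc(Cl)cc2)[N:9]=[N:6]1`. Here C1 bonds to C7 and N6 bonds to C5. The carbon with the chain ends up on nitrogen, and this path goes by the name substituted carbon at nitrogen. Now the other one: `Clc1ccc([CH:1]=[N+:9]=[N-:6])cc1.COC(=O)OC[C:5]#[CH:7]>>COC(=O)OC[C:5]1=[CH:7][N:6]=[N:9][C@@H:1]1c1ccc(Cl)cc1`. Here C1 bonds to C5 and N6 bonds to C7. The carbon with the chain ends up on C1, and this path goes by the name substituted carbon at carbon. Two new bonds form on each path, and on each path C1-N9 drops to a single bond and C5-C7 drops to a double bond. Both products hold a five-membered ring, with C1 as its one saturated ring carbon.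

What could one expect from these drawings alone? The forecaster reasoned that C1 would be the nucleophilic end of the diazo molecule. It reasoned that N6 would be the less nucleophilic end. The forecaster thought that the methylene on C5 would pull electrons mildly through the bonds of the chain, and that C7 should carry the larger coefficient in the empty frontier orbital. That match should pair C1 with C7 and N6 with C5. The forecaster argued that the chlorophenyl ring and the chain would have to approach one another if C1 bonded to C5. The forecaster expected that the substituted carbon at nitrogen path would have the lower barrier.

Now the barriers. The setting, unless another is named: electronic energy, ωB97M-V/def2-TZVP//B3LYP-D3(BJ)/def2-SVP, the gas phase, with a barrier measured from the separated molecules. The blind forecast that the substituted carbon at nitrogen path would have the lower barrier does not hold: the barrier in electronic energy above the separated molecules at ωB97M-V/def2-TZVP//B3LYP-D3(BJ)/def2-SVP in the gas phase on the substituted carbon at carbon path, 13.5 kcal/mol, and that on the substituted carbon at nitrogen path, 13.5 kcal/mol, are about the same.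

We turn to the saddle points, one path at a time, and ask how far the new bonds have come on each. On both paths the reacting atoms form a ring of five atoms at the transition state. Bond orders are Wiberg bond orders in the IAO basis, at B3LYP-D3(BJ)/def2-SVP.

We begin with the orientation that pairs C1 with C7. The optimised structure has C1-C7 at 2.21 Å and N6-C5 at 2.33 Å at the transition state of the substituted carbon at nitrogen path. C1-C7 stands at 31% of its change in bond order, and N6-C5 stands at 22% of its change in bond order.

Now the other orientation, which pairs C1 with C5. Here the calculation has C1-C5 at 2.27 Å and N6-C7 at 2.25 Å at the transition state of the substituted carbon at carbon path. C1-C5 stands at 29% of its change in bond order, and N6-C7 stands at 26% of its change in bond order.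

Where do these two saddle points stand on their paths? The transition state is early in both paths.

Let us now put the two barriers side by side on the board. The barrier in electronic energy above the separated molecules at ωB97M-V/def2-TZVP//B3LYP-D3(BJ)/def2-SVP in the gas phase of the substituted carbon at nitrogen path and that of the substituted carbon at carbon path lie 0.0 kcal/mol apart, which counts as about the same. The substituted carbon at carbon path and the substituted carbon at nitrogen path lie too close to name a winner.

How do the two ring products compare? The reaction energy in electronic energy between the separate, relaxed molecules of the two sides at ωB97M-V/def2-TZVP//B3LYP-D3(BJ)/def2-SVP in the gas phase on the substituted carbon at carbon path, -56.9 kcal/mol, and that on the substituted carbon at nitrogen path, -55.9 kcal/mol, are about the same.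

We finish with one more look at the two paths side by side. The barrier in electronic energy above the separated molecules at B3LYP-D3(BJ)/def2-SVP in the gas phase on the substituted carbon at nitrogen path, 10.3 kcal/mol, is higher than that on the substituted carbon at carbon path, 8.2 kcal/mol.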